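Notes to self, for later. What the forecaster could see: the structures, the bonds that change, the level, the medium and the question asked. What it could not see: any number from the calculation.

Drawn out, the step is `C[N:6](C)CC1CCC1.C#C[CH2:3][Br:1]>>C#C[CH2:3][N+:6](C)(C)CC1CCC1.[Br-:1]`. As drawn, from left to right, this step is a Menshutkin reaction (an amine with an alkyl halide). Partner A is `C[N:6](C)CC1CCC1`, which bears N6, and partner B is `C#C[CH2:3][Br:1]`, which bears Br1 and C3. N6 carries two methyl groups and a cyclobutylmethyl group. C3 is the methylene between the alkyne and Br1. N6-C3 forms and C3-Br1 breaks.

Now the forecaster's line of thought, reconstructed from the structures alone. The forecaster thought the lone pair on N6 would be as available as in any simple trialkylamine. It reasoned that the ring, sitting one carbon away from N6, would hardly get in the way. The forecaster expected the alkyne next to C3 to delocalize the partial positive charge building there and to leave the backside approach open. The forecaster judged bromide a good leaving group. It concluded that the barrier would come out under that of an ordinary methyl or primary alkyl bromide. For the geometry, the forecaster assumed a nearly synchronous substitution at carbon. It guessed one length for N6-C3 and one for C3-Br1 at the transition state. The forecaster reasoned that the two bond elongations would be nearly equal, and it concluded that the transition state would be central.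

That is the forecast; the rest of these notes is the calculation. The path runs in one stage.

How high is the climb? Unless something else is named, an energy here is an electronic energy at ωB97M-V/def2-TZVP on geometries from B3LYP-D3(BJ)/ma-def2-SVP (with p functions on hydrogen) in a conductor-like polarizable continuum model of acetonitrile, and a barrier is counted from the separated molecules; the geometries were optimised in that medium too. On the geometries optimised at B3LYP-D3(BJ)/ma-def2-SVP (with p functions on hydrogen), the saddle point's and those of the minima on both sides, the barrier in electronic energy above the separated molecules in a conductor-like polarizable continuum model of acetonitrile comes to 2.7 kcal/mol at B3LYP-D3(BJ)/def2-TZVP, 8.8 kcal/mol at M06-2X/def2-TZVP, 8.9 kcal/mol at ωB97X-D/def2-TZVP and 9.5 kcal/mol at ωB97M-V/def2-TZVP. The blind forecast of 17.0 kcal/mol for the barrier in electronic energy above the separated molecules at ωB97M-V/def2-TZVP//B3LYP-D3(BJ)/ma-def2-SVP (with p functions on hydrogen) in a conductor-like polarizable continuum model of acetonitrile lies 7.5 kcal/mol over the calculated value. Across the whole step, the calculation has a reaction energy in electronic energy between the separate, relaxed molecules of the two sides at ωB97M-V/def2-TZVP//B3LYP-D3(BJ)/ma-def2-SVP (with p functions on hydrogen) in a conductor-like polarizable continuum model of acetonitrile that comes to -25.5 kcal/mol.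

Which orbitals face each other? The separated partners have the HOMO of partner A at -5.7 eV at B3LYP-D3(BJ)/ma-def2-SVP (with p functions on hydrogen) and the LUMO of partner B at -1.5 eV at B3LYP-D3(BJ)/ma-def2-SVP (with p functions on hydrogen). On the opposite pairing, they have the HOMO of partner B at -7.8 eV at B3LYP-D3(BJ)/ma-def2-SVP (with p functions on hydrogen) and the LUMO of partner A at 0.2 eV at B3LYP-D3(BJ)/ma-def2-SVP (with p functions on hydrogen). The gap from the HOMO of partner A to the LUMO of partner B at B3LYP-D3(BJ)/ma-def2-SVP (with p functions on hydrogen), 4.2 eV, is smaller than the gap from the HOMO of partner B to the LUMO of partner A at B3LYP-D3(BJ)/ma-def2-SVP (with p functions on hydrogen), 8.1 eV.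

Next, what each partner pays to reach its geometry at the transition state. The electronic distortion energy of partner B at B3LYP-D3(BJ)/ma-def2-SVP (with p functions on hydrogen) in a conductor-like polarizable continuum model of acetonitrile, 12.4 kcal/mol, is larger than that of partner A, 0.7 kcal/mol. Against that cost stands an electronic interaction energy of -11.8 kcal/mol between the two distorted partners at the transition state at B3LYP-D3(BJ)/ma-def2-SVP (with p functions on hydrogen) in a conductor-like polarizable continuum model of acetonitrile.

Now the two bonds, one at a time. The breaking bond starts with C3-Br1 at 2.02 Å at the reactant end of the path and the saddle point has C3-Br1 at 2.40 Å at the transition state. The forecast of 2.42 Å for C3-Br1 is 0.02 Å longer than the calculated value and counts as a hit. The forming bond ends up with N6-C3 at 1.52 Å at the product end of the path, and the optimised saddle point has N6-C3 at 2.37 Å at the transition state. The forecast of 2.15 Å for N6-C3 is 0.22 Å shorter than the calculated value.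

Before going on to charges and bond orders, a note on definitions: charges are IAO charges and bond orders are Wiberg bond orders in the IAO basis, at B3LYP-D3(BJ)/ma-def2-SVP (with p functions on hydrogen). Charges come next, reactant end beside saddle point. For the leaving atom, the calculation places -0.14 e on Br1 at the reactant end of the path and -0.51 e on Br1 at the transition state. For the attacking atom, it places -0.24 e on N6 at the reactant end of the path and -0.14 e on N6 at the transition state.

Then the bond orders. The saddle point carries an N6-C3 bond order of 0.24 and a C3-Br1 bond order of 0.53. N6-C3 has covered 24% of the way to its product bond order. C3-Br1 has covered 42% of the way to its product bond order. The two forming and breaking bonds have made 33% of their change in bond order on average, with a synchronicity of 0.72 at the transition state. As for the look of the saddle point, the blind forecast that the transition state would be central does not hold: the transition state is early.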